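The forecaster had the two drawn structures, the list of bonds that change, and the method to be used; it had no energy, no distance and no bond order from the calculation. The starting material is `C=[C:9]([C:6](C)=O)/[C:3](C)=[N:5]/O`, with an acetyl group on C9 and an oxime carbon, C3, next to it. The product is `C=C=C(C)N(O)C(C)=O`. With labels the step reads `C=[C:9]([C:6](C)=O)/[C:3](C)=[N:5]/O>>C=[C:9]=[C:3](C)[N:5](O)[C:6](C)=O`. The acetyl carbon C6 leaves C9 and ends up on the oxime nitrogen N5. C6-C9 breaks and C6-N5 forms. C3-C9 rises to a double bond and C3-N5 drops to a single bond. C6, C9, C3 and N5 are the reacting atoms, so the transition state holds a ring of four atoms.

From these structures the forecaster reasoned that a ring of this size would be an awkward place for a migrating carbon. It thought that the carbonyl group of the acetyl unit could help to carry C6 across, and it expected that help to be limited. The forecaster argued that cutting a carbon-carbon bond with no charge separation should be costly in the gas phase. The forecaster concluded that the barrier would be high. For the geometry the forecaster pictured C6 bridging between C9 and N5 at long distances to both. It expected the breaking bond to be clearly stretched, and it expected the forming bond to nitrogen to be only slightly shorter, since it thought a bond to nitrogen should be shorter by nature than a carbon-carbon bond. The forecaster judged that making and breaking would be alike in progress and that the overall energy change would be small, so it expected a central transition state.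

Now the calculated geometry. The acetyl group starts with a C6-C9 distance of 1.52 Å at the reactant end of the path. At the saddle point the calculation gives lengths of 1.52 Å for C6-N5 and 1.97 Å for C6-C9 at the transition state. When the shift is over the calculation gives a C6-N5 distance of 1.37 Å at the product end of the path.

How far have the bonds gone at that point? A word on definitions: charges are IAO charges and bond orders are Wiberg bond orders in the IAO basis, at B3LYP-D3(BJ)/def2-SVP. The calculation gives a bond order of 0.81 for C6-N5 at the transition state and a bond order of 0.46 for C6-C9. In terms of progress, C6-N5 stands at 67% of its change in bond order, and C6-C9 stands at 54% of its change in bond order. As for the course of the path, along the path the bonds change in one stage.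

Next the energies, and here barriers are counted from the minimum at the reactant end of the path; unless something else is named they are given in electronic energy, in the gas phase, at ωB97M-V/def2-TZVP//B3LYP-D3(BJ)/def2-SVP. For the climb the calculation gives a 57.7 kcal/mol barrier in electronic energy above the minimum at the reactant end of the path at ωB97M-V/def2-TZVP//B3LYP-D3(BJ)/def2-SVP in the gas phase. For the whole step the calculation gives a reaction energy of 15.7 kcal/mol in electronic energy between the minima at the two ends of the path at ωB97M-V/def2-TZVP//B3LYP-D3(BJ)/def2-SVP in the gas phase. At this level the overall energy change is larger than the forecaster expected.

That leaves the guesses, one at a time. On the energy, the blind forecast of 38.0 kcal/mol for the barrier in electronic energy above the minimum at the reactant end of the path at ωB97M-V/def2-TZVP//B3LYP-D3(BJ)/def2-SVP in the gas phase came out 19.7 kcal/mol too low. On the new bond to nitrogen, the blind forecast of 1.95 Å for C6-N5 at the transition state came out 0.43 Å too long. On the old bond to carbon, the forecast of 2.05 Å for C6-C9 came out 0.08 Å too long, which counts as a hit. On the place of the saddle point along the path, the blind forecast that the transition state would be central does not hold: this is a late transition state.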